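`N[C:8](N)=[N:2][C@@H:9](O)[NH2:3]`

Two bonds define this step: C8-N3 forms and C9-N3 breaks. The amino group N3 thus leaves one carbon and arrives at another, while both carbons stay joined to the same nitrogen, N2. The reactant is `N[C:8](N)=[N:2][C@@H:9](O)[NH2:3]`. In it C8 carries two amino groups and is drawn with a double bond to N2; N2 is singly bonded to C9, and C9 bears a hydrogen, a hydroxyl group and the amino group N3. The product is `N[C:8](N)(/[N:2]=[CH:9]\O)[NH2:3]`. There C8 holds three amino groups, N3 among them, and C9 keeps only its hydrogen, its hydroxyl group and N2. The two bonds through N2 change with the shift. C8-N2 drops to a single bond. C9-N2 rises to a double bond. The whole event reads `N[C:8](N)=[N:2][C@@H:9](O)[NH2:3]>>N[C:8](N)(/[N:2]=[CH:9]\O)[NH2:3]`.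

The atoms N3, C9, N2 and C8 are connected in a chain in the reactant, so the new contact between the chain ends closes a cycle. At the transition state the reacting atoms form a ring of four atoms.

The drawn structures leave several things open. How high is the barrier for moving an amino group across such a ring? Where on the path does the transition state lie? Does N3 let go of C9 while it binds to C8, or does one of these events run ahead of the other?

To follow the bonds a measure is needed: the bond orders are of Wiberg's kind, in the IAO basis. The energies need a convention as well: barriers are counted from the minimum at the reactant end of the path; unless something else is named they are given in electronic energy, in the gas phase, at B3LYP-D3(BJ)/def2-SVP.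

The walk starts at the reactant end of the stretch, and the things to look at are the distance from N3 to C8 and the state of the bond that N3 still has to C9. The calculation finds that at 1% of the stretch of the path in which the bonds change the electronic energy at B3LYP-D3(BJ)/def2-SVP in the gas phase is 36.4 kcal/mol above the minimum at the reactant end of the path, with C8-N3 at 2.32 Å (bond order 0.04), C9-N3 at 1.49 Å (0.96).

From here the same two distances are followed on toward the top of the profile. The location of the top is the next question, and the transition state lies at 60% of the stretch of the path in which the bonds change. The molecule at that place deserves a look at both bonds of N3: at 60% of the stretch of the path in which the bonds change the electronic energy at B3LYP-D3(BJ)/def2-SVP in the gas phase is 65.7 kcal/mol above the minimum at the reactant end of the path, with C8-N3 at 1.64 Å (bond order 0.73), C9-N3 at 1.79 Å (0.58).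

The height of the saddle point is a barrier in electronic energy above the minimum at the reactant end of the path at B3LYP-D3(BJ)/def2-SVP in the gas phase that comes to 65.7 kcal/mol. A second treatment on the same geometry yields a barrier in electronic energy above the minimum at the reactant end of the path at ωB97M-V/def2-TZVP//B3LYP-D3(BJ)/def2-SVP in the gas phase that comes to 64.3 kcal/mol.

Beyond the top, the point of interest is the product end of the stretch, where N3 is to be sought at C8 and the gap to C9 is to be read. In the computed path at 97% of the stretch of the path in which the bonds change the electronic energy at B3LYP-D3(BJ)/def2-SVP in the gas phase is 43.4 kcal/mol above the minimum at the reactant end of the path, with C8-N3 at 1.53 Å (bond order 0.92), C9-N3 at 2.30 Å (0.07).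

There remains the question of sequence for the two bonds of N3, and along the path C9-N3 lags behind C8-N3.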